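What does the transition state of the step `C/[CH:4]=[CH:2]\N.C=[CH:6][NH:8]O>>C=[CH:6][C@@H:4](C)[C@@H:2](N)[NH:8]O` look like, and how high does it lie above the separated molecules?

On seeing the structures, the forecaster thought of a four-center transfer in which a nitrogen would be handed across a carbon-carbon double bond. Partner A is `C=[CH:6][NH:8]O`, which bears C6 and N8, and partner B is `C/[CH:4]=[CH:2]\N`, which bears C2 and C4. Partner B carries a methyl group on C4 and an amino group on C2, with a double bond between these two carbons. Partner A has a methylene end doubly bonded to C6, and C6 is joined to N8, which bears a hydroxyl group and a hydrogen. In the product C4 is bonded to C6 and to C2, and C2 bears the amino group and N8. The vinyl unit and the nitrogen have parted, and each now stands on one carbon of the former double bond. Hence C4-C6 forms, C2-N8 forms, N8-C6 breaks and C2-C4 drops to a single bond, and the reacting atoms C2, C4, C6 and N8 form a ring of four atoms.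

The forecaster reasoned that a cycle of four atoms would offer none of the relief of a larger pericyclic ring. It thought such a rearrangement would be thermally awkward. The forecaster assumed that the amino group on C2 would help somewhat by polarizing the double bond. It concluded that a transfer with only partial charge separation would still not be easy. The forecaster pictured N8 roughly midway between C6 and C2 at the saddle point. It expected C2-N8 to be still open and N8-C6 to be clearly stretched. A transition state of that kind would stand centrally between reactants and product and would resemble neither end.

Now to the calculated structure, taking the ring bonds one at a time, beginning with the bond that breaks. The path opens with N8-C6 measuring 1.39 Å at the reactant end of the path and reaches N8-C6 measuring 1.53 Å at the transition state. The forecast of 1.90 Å for N8-C6 is 0.37 Å longer than the calculated value. The nitrogen's new partner comes next: the optimised structure has C2-N8 measuring 1.95 Å, on the way to C2-N8 measuring 1.48 Å at the product end of the path. The blind forecast of 2.05 Å for C2-N8 at the transition state is 0.10 Å longer than the calculated value and counts as a hit. The carbon-carbon bond being made has C4-C6 measuring 1.62 Å, and the path closes with C4-C6 measuring 1.51 Å at the product end of the path.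

Distances alone leave the electronic side of the saddle point open. For that side, bond orders are Wiberg bond orders in the IAO basis and charges are IAO charges, at B3LYP-D3(BJ)/def2-SVP. In those terms the structure has a C4-C6 bond order of 0.82 at the transition state, a C2-N8 bond order of 0.46 and an N8-C6 bond order of 0.84. Next to them stands a C2-C4 bond order of 1.03. Charge passes between the molecules as well: partner B has given up 0.34 e of charge at the transition state, and partner A has taken up 0.34 e of charge at the transition state. Set against the whole journey of each bond, C4-C6 stands at 81% of its change in bond order at the transition state, and C2-N8 stands at 47% of its change in bond order. N8-C6 stands at 25% of its change in bond order. The three forming and breaking bonds have made 51% of their change in bond order on average. The blind forecast that the transition state would be central holds: the transition state is central.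

As for the sequence, along the path C4-C6 changes before C2-N8, and along the path C2-N8 changes before N8-C6. The path has a single stage.

The height of the saddle point remains. Barriers are counted from the separated molecules; unless something else is named they are given in electronic energy, in the gas phase, at ωB97M-V/def2-TZVP//B3LYP-D3(BJ)/def2-SVP. For this step the calculation arrives at a barrier of 50.0 kcal/mol in electronic energy above the separated molecules at ωB97M-V/def2-TZVP//B3LYP-D3(BJ)/def2-SVP in the gas phase. The blind forecast of 36.0 kcal/mol for the barrier in electronic energy above the separated molecules at ωB97M-V/def2-TZVP//B3LYP-D3(BJ)/def2-SVP in the gas phase lies 14.0 kcal/mol under the calculated value.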